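The alkyne `CC(C)(C)[C:4]#[CH:8]` carries a tert-butyl group on C4, and its other triple-bonded carbon, C8, bears one hydrogen. The borane `[BH:9]1OCCO1` is a five-membered ring of one boron, two oxygens and two carbons. Its boron, B9, is bonded to both ring oxygens and also bears H9. The step as drawn joins these two molecules: `CC(C)(C)[C:4]#[CH:8].C1CO[BH:9]O1>>CC(C)(C)/[CH:4]=[CH:8]/[B:9]1OCCO1`. C8-B9 forms, C4-H9 forms, and B9-H9 breaks. C8-C4, a triple bond in the alkyne, is a double bond in the product. In the product as drawn, the tert-butyl group and the boron ring lie trans across that double bond. The step drawn here, read from left to right, is a hydroboration of an alkyne by a free monomeric borane, boron and hydrogen adding to one side over four centres.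

One saddle point connects these structures, yet its barrier can be quoted as several numbers, each correct for its own setting. How high is the barrier above the separated alkyne and borane? How far does that number move when the geometries stay the same and the level of theory changes? For every energy in this paragraph, the setting, unless another is named: electronic energy, ωB97M-V/def2-TZVP//B3LYP-D3(BJ)/def2-SVP, the gas phase, with a barrier measured from the separated molecules. The step has a 30.8 kcal/mol barrier at ωB97M-V/def2-TZVP//B3LYP-D3(BJ)/def2-SVP in the gas phase, in electronic energy, above the separated molecules.

The same three structures can now be carried through the other levels. The barrier in electronic energy above the separated molecules in the gas phase, always with the saddle point and the minima on both sides as optimised at B3LYP-D3(BJ)/def2-SVP, comes to 29.1 kcal/mol at B3LYP-D3(BJ)/def2-SVP, 30.9 kcal/mol at B3LYP-D3(BJ)/6-31G(d), 22.5 kcal/mol at PBE0-D3(BJ)/def2-SVP and 30.8 kcal/mol at ωB97M-V/def2-TZVP. The geometries come from one of these levels, which makes it the natural point of reference for the others. Set against B3LYP-D3(BJ)/def2-SVP, B3LYP-D3(BJ)/6-31G(d)//B3LYP-D3(BJ)/def2-SVP raises the barrier, counted from the separated molecules, by 1.8 kcal/mol; both barriers are in electronic energy in the gas phase. The second comparison uses a different functional on the same basis set. Set against B3LYP-D3(BJ)/def2-SVP, PBE0-D3(BJ)/def2-SVP//B3LYP-D3(BJ)/def2-SVP lowers the barrier, counted from the separated molecules, by 6.6 kcal/mol; both barriers are in electronic energy in the gas phase.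

Where does the step lead? The path ends at the alkenyl borane `CC(C)(C)/C=C/B1OCCO1`. The geometry's own level gives a -46.0 kcal/mol reaction energy at B3LYP-D3(BJ)/def2-SVP in the gas phase, in electronic energy, between the minima at the two ends of the path. The home level gives a -44.5 kcal/mol reaction energy at ωB97M-V/def2-TZVP//B3LYP-D3(BJ)/def2-SVP in the gas phase, in electronic energy, between the minima at the two ends of the path.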